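`Fc1ccc([C:6]#[N+:8][CH2-:1])cc1.c1coc([C:7]#[N:4])n1`

Which bonds have to be made and which broken, C6-C7 and C1-N4 among them, in the step `Fc1ccc([C:6]#[N+:8][CH2-:1])cc1.c1coc([C:7]#[N:4])n1>>Fc1ccc([C:6]2=[N:8][CH2:1][N:4]=[C:7]2c2ncco2)cc1`?

The step drawn here, read from left to right, is a 1,3-dipolar cycloaddition of a nitrile ylide to a nitrile.

The nitrile ylide on the left is a chain of three atoms: C6, N8 and C1. C6 bears a para-fluorophenyl ring and is triply bonded to N8. N8 bears the formal positive charge and is singly bonded to C1. C1 is a methylene end with two hydrogens and the formal negative charge. The nitrile on the right has C7 triply bonded to N4. C7 is attached to an oxazole ring through the ring carbon that stands between the ring oxygen and the ring nitrogen. N4 is the terminal atom of this cyano group and bears no substituent.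

The answer is two new single bonds. C6-C7 forms between the aryl-bearing end of the ylide and the cyano carbon. C1-N4 forms between the methylene end and the cyano nitrogen. No bond between labelled atoms breaks outright. C7-N4 drops to a double bond, and the triple bond of the ylide is drawn as a double bond in the product.

The product is a neutral molecule with one new five-membered ring, which contains two nitrogens. The ring runs C6, C7, N4, C1, N8 and back to C6, with C1 as its methylene carbon between N4 and N8.

Reaction energies are differences between the separate, relaxed molecules of the two sides; one set of geometries, optimised at B3LYP-D3(BJ)/def2-SVP, serves both levels; the energies are electronic, in the gas phase. For this step the calculation gives a reaction energy of -63.7 kcal/mol at M06-2X/def2-TZVP and of -67.7 kcal/mol at ωB97M-V/def2-TZVP: a shift of -4.0 kcal/mol. Among the 39 steps counted for this class, the same change of level shifts the reaction energy by -3.8 kcal/mol in the median, by -4.1 kcal/mol to -3.3 kcal/mol in eight of ten; among those counted, this step lies inside that span. Given a further step of the class, take 3.8 kcal/mol off the value at M06-2X/def2-TZVP, and the result estimates its reaction energy at ωB97M-V/def2-TZVP, give or take 0.5 kcal/mol (how far the span above reaches from its median); what the margin covers is the shift's spread among the counted steps, not the error of either level. On this step: -63.7 kcal/mol less 3.8 kcal/mol gives -67.5 kcal/mol; the calculation at ωB97M-V/def2-TZVP has -67.7 kcal/mol, a gap of 0.2 kcal/mol, inside the margin.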